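Question: for the endo cycloaddition of `CO[c:7]1[cH:6][cH:3]o[cH:4]1` with `CO/[CH:5]=[CH:2]/C#N` to give `COC1=C[C@H]2O[C@@H]1[C@H](OC)[C@H]2C#N`, what does "the barrier" amount to, once the kind of energy and the level of theory are named?

Answer. Start with the groups on the reacting atoms as drawn. In the furan, C7 bears a methoxy group, C6 carries only hydrogen, and C3 and C4 are the two ring carbons next to the ring oxygen. In the alkene, C2 bears the cyano group and C5 a methoxy group. C3-C2 forms and C4-C5 forms, and the reacting atoms make a ring of six at the transition state. C6-C7 rises to a double bond. C2-C5 drops to a single bond.

The forecaster reasoned that the furan's methoxy group and the cyano group on C2 should help the two partners to react. It thought that the methoxy group on C5 would partly undo what the cyano group does, so that the barrier should be that of a moderately activated pair. For the reaction energy, the forecaster argued that the furan would give up its ring stabilisation and the alkene its conjugation. It expected the oxygen bridge to cost the product something as well, so the step should release energy without releasing a great deal.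

A convention comes before any energy: unless something else is named, an energy here is an electronic energy at ωB97M-V/def2-TZVP on geometries from B3LYP-D3(BJ)/def2-SVP in the gas phase, and a barrier is counted from the separated molecules. In that convention the saddle point stands at a barrier in electronic energy above the separated molecules at ωB97M-V/def2-TZVP//B3LYP-D3(BJ)/def2-SVP in the gas phase that comes to 21.8 kcal/mol. The blind forecast of 18.0 kcal/mol for the barrier in electronic energy above the separated molecules at ωB97M-V/def2-TZVP//B3LYP-D3(BJ)/def2-SVP in the gas phase came out 3.8 kcal/mol too low. On the energy of the whole step, the blind forecast of -14.0 kcal/mol for the reaction energy in electronic energy between the separate, relaxed molecules of the two sides at ωB97M-V/def2-TZVP//B3LYP-D3(BJ)/def2-SVP in the gas phase came out 0.6 kcal/mol too high, which counts as a hit.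

Now to the kind of energy. With the zero-point term, going from electronic energy to electronic energy with zero-point energy at B3LYP-D3(BJ)/def2-SVP in the gas phase raises the barrier, counted from the separated molecules, by 1.1 kcal/mol. The enthalpy of activation is the difference in enthalpy between the transition state and the reactants, that is, the electronic energy with zero-point and thermal terms added. For this step, going from electronic energy to enthalpy at B3LYP-D3(BJ)/def2-SVP in the gas phase moves the barrier, counted from the separated molecules, by 0.4 kcal/mol, which counts as about the same. The calculation then yields a barrier in free energy (harmonic, 1 atm) above the separated molecules at ωB97M-V/def2-TZVP//B3LYP-D3(BJ)/def2-SVP in the gas phase that comes to 36.4 kcal/mol. Treating the low modes differently leaves a barrier in free energy (low modes after Grimme, 1 atm) above the separated molecules at ωB97M-V/def2-TZVP//B3LYP-D3(BJ)/def2-SVP in the gas phase that comes to 36.8 kcal/mol. With the other standard state one obtains a barrier in free energy (low modes after Grimme, 1 M) above the separated molecules at ωB97M-V/def2-TZVP//B3LYP-D3(BJ)/def2-SVP in the gas phase that comes to 34.9 kcal/mol.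

The level of theory remains: keeping the structures of the saddle point and of the minima on both sides as B3LYP-D3(BJ)/def2-SVP gave them, the barrier in electronic energy above the separated molecules in the gas phase is 17.7 kcal/mol at B3LYP-D3(BJ)/def2-SVP, 16.8 kcal/mol at B3LYP-D3(BJ)/6-31G(d), 18.6 kcal/mol at M06-2X/6-31G(d), 17.5 kcal/mol at PBE0-D3(BJ)/def2-TZVP and 21.8 kcal/mol at ωB97M-V/def2-TZVP. Against the geometry's own level, in electronic energy in the gas phase, the change from B3LYP-D3(BJ)/def2-SVP to B3LYP-D3(BJ)/6-31G(d)//B3LYP-D3(BJ)/def2-SVP moves the barrier, counted from the separated molecules, by 1.0 kcal/mol, which counts as about the same. Likewise, in electronic energy in the gas phase, the change from B3LYP-D3(BJ)/def2-SVP to M06-2X/6-31G(d)//B3LYP-D3(BJ)/def2-SVP moves the barrier, counted from the separated molecules, by 0.9 kcal/mol, which counts as about the same. Finally, in electronic energy in the gas phase, the change from B3LYP-D3(BJ)/def2-SVP to PBE0-D3(BJ)/def2-TZVP//B3LYP-D3(BJ)/def2-SVP moves the barrier, counted from the separated molecules, by 0.2 kcal/mol, which counts as about the same.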